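`CC(=O)[N-:3]/[N+:8](C)=[N:9]/C.CO[C:5]#[C:4]C`

The bonds to be made are N9-C5 and N3-C4, in the reaction `CC(=O)[N-:3]/[N+:8](C)=[N:9]/C.CO[C:5]#[C:4]C>>CO[C:5]1=[C:4](C)[N:3](C(C)=O)[N:8](C)[N:9]1C`. On the left stands a chain of three nitrogens, N3, N8 and N9. N3 carries the formal negative charge and an acetyl group. N8 carries the formal positive charge and a methyl group. N9 carries a methyl group of its own and is joined to N8 by a double bond. The alkyne `C[C:4]#[C:5]OC` has its triple bond between C5, which bears the methoxy group, and C4, which bears a methyl group.

As drawn, from left to right, this step is a 1,3-dipolar cycloaddition of an azimine to an alkyne.

The drawn product `CO[C:5]1=[C:4](C)[N:3](C(C)=O)[N:8](C)[N:9]1C` has a ring of five atoms and no formal charges. N9 is now bonded to C5, and N3 to C4. N9-N8 drops to a single bond, and C5-C4 drops to a double bond. N3 keeps the acetyl group, N8 and N9 each keep a methyl group, and C5 keeps the methoxy group.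

In what follows, the level is B3LYP-D3(BJ)/def2-SVP in the gas phase, the energies are given in electronic energy and a barrier is counted from the complex of the two partners, unless something else is named. Throughout, bond orders are Wiberg bond orders in the IAO basis. What distances and what energy belong to N9-C5 and N3-C4 at the opening of the stretch in which these bonds change? In the calculation, the point at 2% of the stretch of the path in which the bonds change has an electronic energy at B3LYP-D3(BJ)/def2-SVP in the gas phase of 12.0 kcal/mol above the complex of the two partners, with 2.49 Å for N9-C5 (bond order 0.07), 2.66 Å for N3-C4 (0.04).

Where on the path does the transition state lie? The transition state is reached at 39% of the stretch of the path in which the bonds change.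

How high is that saddle point? The climb comes out as a 21.3 kcal/mol barrier in electronic energy above the complex of the two partners at B3LYP-D3(BJ)/def2-SVP in the gas phase. Beside it stands a 23.8 kcal/mol barrier in electronic energy above the complex of the two partners at ωB97M-V/def2-TZVP//B3LYP-D3(BJ)/def2-SVP in the gas phase.

How far have the two forming bonds come at that saddle point? The two forming bonds have made 31% of their change in bond order at the transition state, on average: by that measure (under 40% early, over 60% late) it is early; where it lies on the way, in per cent of the stretch, is another measure. The path has a single stage.

What do N9-C5 and N3-C4 look like near the far side of the stretch? The point at 97% of the stretch of the path in which the bonds change has an electronic energy at B3LYP-D3(BJ)/def2-SVP in the gas phase of 25.4 kcal/mol below the complex of the two partners, with 1.43 Å for N9-C5 (bond order 1.05), 1.64 Å for N3-C4 (0.87). The point at 97% of that stretch is not the path's end: its energy stands 28.1 kcal/mol above the minimum at the product end of the path. The step as a whole has a -53.5 kcal/mol reaction energy in electronic energy between the minima at the two ends of the path at B3LYP-D3(BJ)/def2-SVP in the gas phase.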